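Begin with what the forecaster could see, and what it could not. You hand it the structures, the bonds that change, the level and the medium, and you keep back every number of the calculation. Here is the step it looked at: `C[N-:2][N+:7]#[C:3]C(F)(F)F.FC(F)C[C:8]#[CH:5]>>C[n:2]1[n:7][c:3](C(F)(F)F)[cH:5][c:8]1CC(F)F`. The step drawn here, read from left to right, is a 1,3-dipolar cycloaddition of a nitrile imine to an alkyne. Partner A is `C[N-:2][N+:7]#[C:3]C(F)(F)F`, which bears N2, C3 and N7, and partner B is `[CH:5]#[C:8]CC(F)F`, which bears C5 and C8.

Read the drawing with me. What do you see in partner A? N2 carries a methyl group and a formal negative charge, N7 carries a formal positive charge, and N7 is triply bonded to C3, which bears the trifluoromethyl group. In partner B, C5 is the terminal carbon with its hydrogen, and C8 is the inner alkyne carbon, which bears the difluoroethyl group. Which new bonds does the product need? C3-C5 forms and N2-C8 forms, and a ring of five atoms closes. In the product, `C[n:2]1[n:7][c:3](C(F)(F)F)[cH:5][c:8]1CC(F)F`, the ring runs N2, N7, C3, C5, C8, with the methyl group still on N2, the trifluoromethyl group on C3 and the difluoroethyl group on C8.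

So what would someone reason from this alone? The forecaster reasoned that closing this ring should be strongly exothermic, and that the transition state should therefore sit early. The forecaster thought that the trifluoromethyl group would activate the dipole toward an alkyne of this kind, and that the plain terminal alkyne would offer no strong donor. It concluded that a real barrier should remain, and it guessed a figure for the enthalpy climb from the complex. What about the distances? The forecaster argued that the trifluoromethyl group would make C3 the electrophilic end of partner A, and that C5 would be the accessible nucleophilic end of partner B. It expected C3-C5 to be the shorter of the two distances at the transition state. It also thought that the difluoroethyl group at C8 would push N2-C8 slightly longer. It expected both bonds to stay open at the transition state, and it guessed a figure for each.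

Now open the calculation. The path runs in one stage, and the saddle point has a single imaginary frequency of 309i cm-1. What are the distances there? The optimised structure has C3-C5 measuring 2.29 Å at the transition state; the forecast of 2.20 Å for C3-C5 was 0.09 Å too short, which counts as a hit. The other new bond appears as N2-C8 measuring 2.54 Å; the forecast of 2.52 Å for N2-C8 was 0.02 Å too short, which counts as a hit. The finished ring has C3-C5 measuring 1.41 Å at the product end of the path and N2-C8 measuring 1.37 Å. Now watch the imaginary mode. C3-C5 makes up 73% of the stretching of the two forming bonds in the imaginary mode, and N2-C8 makes up 27% of the stretching of the two forming bonds in the imaginary mode.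

Lengths are one gauge of a bond and bond orders another, and for these a convention applies: by bond order is meant the Wiberg bond order in the IAO basis, by charge the IAO charge, at B3LYP-D3(BJ)/def2-SVP. The two new bonds come to C3-C5 with a bond order of 0.22 at the transition state and N2-C8 with a bond order of 0.15. In the framework of the partners you find N7-N2 with a bond order of 1.55, C3-N7 with a bond order of 2.01 and C5-C8 with a bond order of 2.66. Set against the two ends of the path, C3-C5 stands at 17% of its change in bond order, and N2-C8 stands at 12% of its change in bond order. The two forming bonds have made 14% of their change in bond order on average. Where on the path, then, does the transition state lie? The blind forecast that the transition state would be early holds: the transition state is early.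

Now the energies, and a convention comes with them: unless something else is named, barriers are counted from the complex of the two partners and given in enthalpy, in the gas phase, at ωB97M-V/def2-TZVP//B3LYP-D3(BJ)/def2-SVP. What does it cost to bring the partners to the geometry of the saddle point? The 9.7 kcal/mol of electronic energy to distort partner A, the 4.1 kcal/mol of electronic energy to distort partner B and the electronic interaction energy of -10.8 kcal/mol between them add up to the barrier of 3.0 kcal/mol in electronic energy above the separated molecules at B3LYP-D3(BJ)/def2-SVP in the gas phase. Across the whole step you find a reaction energy that comes to -111.3 kcal/mol in enthalpy between the minima at the two ends of the path at ωB97M-V/def2-TZVP//B3LYP-D3(BJ)/def2-SVP in the gas phase. How high, then, is the climb you came for? The calculation gives a barrier of 10.2 kcal/mol in enthalpy above the complex of the two partners at ωB97M-V/def2-TZVP//B3LYP-D3(BJ)/def2-SVP in the gas phase, and the blind forecast of 12.0 kcal/mol for the barrier in enthalpy above the complex of the two partners at ωB97M-V/def2-TZVP//B3LYP-D3(BJ)/def2-SVP in the gas phase was 1.8 kcal/mol too high, which counts as a hit.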